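Here is what the forecaster saw: `CC(=O)/[CH:9]=[CH:4]/[CH:5]=[CH2:1].C1CC([CH:3]=[O:6])C1>>CC(=O)[C@@H:9]1[CH:4]=[CH:5][CH2:1][C@H:3](C2CCC2)[O:6]1`. The forecaster thought a carbonyl would be a poor partner for this diene.

The step drawn here, read from left to right, is a hetero-Diels-Alder reaction of a diene with a heterodienophile. To fix the names, partner A is `[CH2:1]=[CH:5]/[CH:4]=[CH:9]/C(C)=O`, which bears C1, C4, C5 and C9, and partner B is `[O:6]=[CH:3]C1CCC1`, which bears C3 and O6.

What can you read off the drawing alone? C9 bears the acetyl group and C3 bears the cyclobutyl group. Two bonds form, C1-C3 and C9-O6. The product carries a ring of six atoms, running through O6, C9, C4, C5, C1 and C3. C5-C4 rises to a double bond, and C1-C5, C4-C9 and C3-O6 each drop to a single bond.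

Now follow the forecaster's reasoning. It reasoned that the carbon-oxygen double bond was strong and polarized. It judged that the acetyl group on C9 left neither partner electron-rich, and that the orbital match would be weak. The barrier should therefore be high. The forecaster reasoned that bringing two molecules into one ordered array would add an entropic cost on top of the electronic climb.

And the shape of the saddle point? The forecaster mistook C1 for the nucleophilic end of the diene, though the acetyl group makes it the electrophilic end, and expected it to attack the electrophilic C3, so C1-C3 should be fairly advanced. It expected C9-O6 to stay long, since C9 was wrongly thought to be the least nucleophilic site of the diene; the acetyl group in fact draws π density mainly from C4 and C1. With one bond advanced and the other long, the transition state should sit roughly midway along the coordinate.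

Now open the calculation. For the energies, here the level is B3LYP-D3(BJ)/def2-TZVP//B3LYP-D3(BJ)/def2-SVP in the gas phase, energies are told in free energy (low modes after Grimme, 1 atm) and a barrier is measured from the separated molecules, save where something else is named. The two ends of the path come up for comparison, and the calculation has a 2.1 kcal/mol reaction energy at B3LYP-D3(BJ)/def2-TZVP//B3LYP-D3(BJ)/def2-SVP in the gas phase, in free energy (low modes after Grimme, 1 atm), between the separate, relaxed molecules of the two sides.

What does it cost to bring the two molecules into their saddle-point shapes? The 28.0 kcal/mol of electronic energy to distort partner A, the 16.0 kcal/mol of electronic energy to distort partner B and the electronic interaction energy of -24.0 kcal/mol between them add up to the barrier of 20.0 kcal/mol in electronic energy above the separated molecules at B3LYP-D3(BJ)/def2-SVP in the gas phase.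

How high is the climb in free energy? One set of structures, the saddle point and the minima on both sides as optimised at B3LYP-D3(BJ)/def2-SVP, gives a barrier in free energy (low modes after Grimme, 1 atm) above the separated molecules in the gas phase of 36.3 kcal/mol at B3LYP-D3(BJ)/def2-SVP, 45.2 kcal/mol at B3LYP/6-31G(d), 41.5 kcal/mol at ωB97X-D/6-311+G(d,p), 39.0 kcal/mol at ωB97X-D/def2-SVP and 40.8 kcal/mol at B3LYP-D3(BJ)/def2-TZVP. The blind forecast of 34.0 kcal/mol for the barrier in free energy (low modes after Grimme, 1 atm) above the separated molecules at B3LYP-D3(BJ)/def2-TZVP//B3LYP-D3(BJ)/def2-SVP in the gas phase lies 6.8 kcal/mol under the calculated value.

Next, look at the geometry of the saddle point, where you find C1-C3 at 1.97 Å at the transition state. The forecast of 2.05 Å for C1-C3 is 0.08 Å longer than the calculated value and counts as a hit.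

The carbon-oxygen contact appears in the same structure, with C9-O6 at 2.07 Å. The forecast of 2.45 Å for C9-O6 is 0.38 Å longer than the calculated value.

Before we talk about bonding, one definition: by bond order is meant the Wiberg bond order in the IAO basis, by charge the IAO charge, at B3LYP-D3(BJ)/def2-SVP. Which way does charge travel between the partners? Partner A has given up 0.19 e of charge at the transition state, and partner B has taken up 0.19 e of charge at the transition state.

How far have the bonds come? The two new bonds show a C1-C3 bond order of 0.51 at the transition state and a C9-O6 bond order of 0.34. The drawn double bonds show a C1-C5 bond order of 1.36, a C4-C9 bond order of 1.43 and a C3-O6 bond order of 1.39. The link between C4 and C5 shows a C5-C4 bond order of 1.45.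

Put that as progress, and C1-C3 has made 52% of its change in bond order, while C9-O6 has made 35% of its change in bond order. On average the two forming bonds stand at 43% of their change in bond order. Along the path the bonds change in one stage.

Where on the path, then, does the saddle point stand? The blind forecast that the transition state would be central holds: the transition state is central. For steps of this kind the more reliable ωB97M-V/def2-TZVP puts the reaction energy about 8 kcal/mol lower than B3LYP-D3(BJ)/def2-TZVP does, which would make it about -6 kcal/mol in free energy for this step. In free energy the step is therefore downhill, not uphill.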